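`C1CC(/[N:9]=[CH:1]/[C:3]2=[C:5]([CH3:7])CCC2)C1>>C1CC([NH:9]/[CH:1]=[C:3]2/CCC[C:5]2=[CH2:7])C1`

`Clc1ccc(/[N:9]=[CH:1]/[C:3]2=[C:5]([CH3:7])CCC2)cc1>>Clc1ccc([NH:9]/[CH:1]=[C:3]2/CCC[C:5]2=[CH2:7])cc1`

Taken from left to right as drawn, each of the two reactions is a [1,5] sigmatropic shift of hydrogen from a methyl group, cis to the imine carbon and facing the lone pair of nitrogen, to the nitrogen of a 1-azadiene, giving a dienamine.

The reacting atoms are the same in the cyclobutyl member and in the 4-chlorophenyl member: H7, C7, C5, C3, C1 and N9. On the left-hand side of each reaction stands an imine whose carbon C1 is attached to C3 of a cyclopentene ring. N9 is double-bonded to C1, C3 is double-bonded to C5, and C5 carries the methyl carbon C7, to which H7 is bonded. On the right-hand side stands a dienamine: C3 and C5 are neighbouring ring atoms, each bearing an exocyclic double bond, and N9 carries a hydrogen. The right-hand side has the N-H bond H7-N9, which the left-hand side lacks, and H7-C7 is gone. C7-C5 rises to a double bond, and so does C3-C1. C5-C3 drops to a single bond, and so does C1-N9. The one group that is changed is the substituent on N9: a cyclobutyl group in the cyclobutyl member, a 4-chlorophenyl group in the 4-chlorophenyl member. On both sides of each reaction it stands directly on N9, an atom whose bonds change, and it is attached there through a ring carbon. The chlorine atom stands further off, on the ring carbon opposite that point of attachment.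

Either member's reaction energy is a difference between the reactant and the product, each at its lowest located minimum: right-hand side less left-hand side; reactants and products keep the structures optimised at B3LYP-D3(BJ)/def2-SVP, where their harmonic frequencies are computed as well; the four reaction energies are computed at B3LYP-D3(BJ)/def2-SVP for the gas phase; lower means further towards the negative; at 1.0 kcal/mol or less apart, two reaction energies are too close to call; in the zero-point-corrected energy each molecule's electronic energy is raised by the zero-point energy of its harmonic vibrations.

Taken in electronic energy, the reaction energy is 6.7 kcal/mol in the cyclobutyl member's case and 5.2 kcal/mol in the 4-chlorophenyl member's, so that the 4-chlorophenyl member lies 1.5 kcal/mol lower.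

For the reaction energy in the zero-point-corrected energy the calculation returns 7.6 kcal/mol for the cyclobutyl member and 6.1 kcal/mol for the 4-chlorophenyl member, so that the 4-chlorophenyl member lies 1.5 kcal/mol lower.

Run the 4-chlorophenyl member's reaction forwards and the cyclobutyl member's backwards, on paper: the energy of that exchange is the 4-chlorophenyl member's reaction energy less the cyclobutyl member's.

The shifts from electronic energy to the zero-point-corrected energy are +0.9 kcal/mol (the cyclobutyl member) and +0.9 kcal/mol (the 4-chlorophenyl member): the difference stays at -1.5 kcal/mol, the same to the tenth.

For 146 counted pairs from 120 reactions of the class, 0.1 kcal/mol is the median size of a difference's change, 0.9 kcal/mol that of a reaction energy's shift; in eight pairs out of ten the change is 0.3 kcal/mol or less; for the 95 pairs that can be ranked in electronic energy, the ranking in the zero-point-corrected energy is the same in 88, reversed in none and too close to call in 7; this pair is one of the pairs counted for the class.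

For a pair of the class that was not counted, the difference in electronic energy is kept as the estimate in the zero-point-corrected energy, with 0.3 kcal/mol either way covering eight cases out of ten; in 88 of the 95 ranked pairs the lower member stays the same; one reaction energy alone shifts by 0.9 kcal/mol in the median, at least double the 0.1 kcal/mol of a difference; what is measured is the change of the kind of energy, not the error of the harmonic treatment.

In this pair the difference is the same to the tenth at both settings, within the rule's 0.3 kcal/mol; in electronic energy as in the zero-point-corrected energy, the lower reaction energy belongs to the 4-chlorophenyl member.

How often such an estimate holds was counted on some computed cases of the class; for further cases it may hold less often.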